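A pyridine ring, a vinyl group and an allyloxymethyl chain sit on or next to the reacting atoms in the reaction as drawn: `c1cc(/[C:6](=[CH:8]\COC[CH:1]=[CH2:4])[CH:9]=[CH2:2])ccn1>>c1cc([C:6]2=[CH:9][CH2:2][CH2:4][C@@H:1]3COC[C@@H:8]32)ccn1`. As drawn, from left to right, this step is an intramolecular Diels-Alder reaction. The reactant `[CH2:4]=[CH:1]COC/[CH:8]=[C:6](/[CH:9]=[CH2:2])c1ccncc1` is a single molecule with one ring, the pyridine, and three carbon-carbon double bonds outside that ring. C6 bears the pyridine ring, attached through the ring carbon para to the nitrogen. C6 is doubly bonded to C8 and singly bonded to C9, and C9 is doubly bonded to the methylene end C2. The four atoms C2, C9, C6 and C8 therefore make up a conjugated diene, with the pyridine ring on the inner atom C6 and one hydrogen on the inner atom C9. The diene terminus C2 carries two hydrogens. The other terminus, C8, carries one hydrogen and a methylene group, and that group is linked through the ether oxygen and another methylene group to C1. The dienophile is the double bond between C1 and C4: C1 bears one hydrogen and the tether, and C4 is a methylene end. Three atoms, carbon, oxygen and carbon, thus link the diene to the dienophile. Two bonds form in the step. C8-C1 forms between the tethered diene terminus and the tethered dienophile carbon, and C2-C4 forms between the two methylene ends. In the same step, C6-C9 rises to a double bond. C8-C6 drops to a single bond, C9-C2 drops to a single bond, and C1-C4 drops to a single bond. The product `[CH:9]1=[C:6](c2ccncc2)[C@H:8]2COC[C@H:1]2[CH2:4][CH2:2]1` contains a new six-membered carbocycle with its double bond between C6 and C9, fused along C8-C1 to a new five-membered ring that holds the ether oxygen. The pyridine ring now sits on the alkene carbon C6, and C1 and C8 are stereocentres, each bearing one hydrogen. In this class one molecule passes through the saddle point; level, geometries and harmonic frequencies: B3LYP-D3(BJ)/def2-SVP; an ideal gas, 298.15 K, 1 atm; barriers count from the reactant at its lowest located minimum. From electronic to Gibbs free energy a barrier adds three changes: zero-point energy, thermal enthalpy, and entropy times minus the temperature. The barrier goes from 21.5 kcal/mol in electronic energy to 24.8 kcal/mol in free energy: by +3.3 kcal/mol. The entropy term alone comes to +3.9 kcal/mol: a single molecule keeps its translation and nearly all its rotation on the way to the saddle point. Over 338 counted reactions of the class: a median of +4.1 kcal/mol, +2.8 kcal/mol to +5.1 kcal/mol for four in five; here it lies inside that range. Among these reactions a correction of +4.1 kcal/mol brought the electronic barrier to the one in free energy, within a margin of 1.3 kcal/mol, in at least four cases in five. This reaction's own sum, 25.6 kcal/mol, misses the computed 24.8 kcal/mol by 0.8 kcal/mol: inside the margin.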